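The alkyne `[CH:7]#[C:6]Cc1ccc(Cl)cc1` is terminal: C7 carries a hydrogen, and C6 carries a benzyl group with a chlorine para on its ring. The sulfenic acid `C[S:3][OH:2]` has a methyl group on S3 and H2 on O2. Drawn in full, with the labels, the step is `Clc1ccc(C[C:6]#[CH:7])cc1.C[S:3][OH:2]>>C[S@@:3]([C:6](Cc1ccc(Cl)cc1)=[CH2:7])=[O:2]`.

The step drawn here, read from left to right, is a syn addition of a sulfenic acid to an alkyne over five centres, giving the vinyl sulfoxide.

The product on the right is the vinyl sulfoxide `[CH2:7]=[C:6](Cc1ccc(Cl)cc1)[S@:3](C)=[O:2]`. Two bonds are new there: C6-S3, which ties the sulfur to the inner alkyne carbon, next to the benzyl methylene, and C7-H2, which puts the acid's hydrogen on the terminal carbon. One bond is gone: O2-H2. C7-C6 is a triple bond on the left and a double bond on the right, and C7 is now a methylene end with two hydrogens, the former H2 and the one it had on the left. The link between sulfur and oxygen is drawn single in the acid and double in the sulfoxide, where O2 has no hydrogen left. The acid's sulfur has two neighbours on the left and three in the product, and S3 is drawn there as a stereocentre with a defined configuration.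

In this class two molecules become one; energies, geometries and harmonic frequencies alike come from B3LYP-D3(BJ)/def2-SVP, gas phase; the two reaction energies told here are taken between the separate, relaxed molecules of the two sides, as the product side's energy less the reactant side's. This step's reaction energy: -29.0 kcal/mol in electronic energy, -26.0 kcal/mol with zero-point energy; the correction is +3.0 kcal/mol. The correction is a change in zero-point energy, the energy that every vibration keeps even at absolute zero: where two molecules join, part of their translation and rotation turns into new vibrations, which add to the product side's zero-point energy. Over 22,029 computed steps of every class in which two molecules become one (up to 28 non-hydrogen atoms), the median of the corrections is +4.5 kcal/mol and four in five fall between +3.4 kcal/mol and +5.6 kcal/mol; a step of an unknown class can go by this: add 4.5 kcal/mol to its electronic reaction energy, give or take 1.1 kcal/mol. That count is mostly of cycloadditions, though, and a whole class of any kind can lie outside its margin. +2.9 kcal/mol is the median correction of 289 counted steps of this one class; four in five of them lie from +2.7 kcal/mol to +3.1 kcal/mol; this step's own correction lies inside that range. With the class known, add 2.9 kcal/mol to a further step's electronic reaction energy to get the one with zero-point energy, with a margin of 0.2 kcal/mol (how far that range reaches from its median); neither margin says how accurate a reaction energy is at this level: each measures the spread of the correction. For this step the coarser estimate is -24.5 kcal/mol, the computed value -26.0 kcal/mol: 1.5 kcal/mol away, outside the coarser rule's margin of 1.1 kcal/mol. With the class's median instead, -29.0 kcal/mol plus 2.9 kcal/mol makes -26.1 kcal/mol, 0.1 kcal/mol away from the computed -26.0 kcal/mol, inside the class's margin of 0.2 kcal/mol; of the two the class's rule lands nearer.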